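What bonds change in `COC[C:5]([O:7][CH2:3][CH:2]=[CH2:8])=[S:1]>>COC[C:5](=[O:7])[S:1][CH2:8][CH:2]=[CH2:3]`, and how high is the barrier of this step? C5 bears a methoxymethyl group, a double bond to S1 and a single bond to O7. O7 carries an allyl chain, running from the methylene carbon C3 through C2 to the terminal alkene carbon C8, with C2 and C8 joined by a double bond. As drawn, from left to right, this step is a concerted [3,3] rearrangement of an O-allylic thiono compound to the S-allylic thiolo compound. The new bond S1-C8 forms, and O7-C3 breaks. At the saddle point the reacting atoms form a ring of six atoms, in a boat shape. In the product `[CH2:3]=[CH:2][CH2:8][S:1][C:5](=[O:7])COC`, C5-O7 rises to a double bond, S1-C5 drops to a single bond, C3-C2 rises to a double bond and C2-C8 drops to a single bond. S1 now bears the allyl chain through C8, and C3 is the terminal alkene carbon. Counted from the reactant at its lowest located minimum: electronic energies, gas phase, geometries from B3LYP-D3(BJ)/def2-SVP throughout. This step's barrier reads 34.6 kcal/mol at M06-2X/def2-TZVP and 33.2 kcal/mol at ωB97M-V/def2-TZVP, a move by -1.4 kcal/mol. That move has a median of -1.1 kcal/mol in its class (201 steps computed alike) and runs from -1.5 kcal/mol to -0.6 kcal/mol in eight of ten: this step lies inside that span. For a next step of this class computed alike, add the class's median to its barrier at M06-2X/def2-TZVP and allow 0.5 kcal/mol either way for the barrier at ωB97M-V/def2-TZVP: eight of ten or more of the counted steps lay inside. This step's own barriers, 34.6 kcal/mol at M06-2X/def2-TZVP and 33.2 kcal/mol at ωB97M-V/def2-TZVP, differ by 1.4 kcal/mol; the sum with the median, 33.5 kcal/mol, is 0.3 kcal/mol off, within the allowance. This step is one of the 201 steps counted.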